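`COC(=O)[C@@H]1[C@@H](Cl)[C@H:4]2[C:9](=O)[O:5][C@@H:2]1[CH:6]=[CH:7]2`

Notes to self on what "the barrier" means for one saddle point. Start with the drawing. The bicycle has two bridgehead carbons, C2 and C4, joined by three bridges. C4 carries the lactone carbonyl carbon C9 and stands next to the carbon bearing the chlorine. C2 carries the lactone oxygen O5 and stands next to the carbon bearing the methyl ester group. The third bridge is the double bond between C6 and C7.

The step as drawn: `COC(=O)[C@@H]1[C@@H](Cl)[C@H:4]2[C:9](=O)[O:5][C@@H:2]1[CH:6]=[CH:7]2>>O=[C:9]=[O:5].COC(=O)[C@@H]1[C@@H](Cl)[CH:4]=[CH:7][CH:6]=[CH:2]1`.

As drawn, from left to right, this step is a retro-Diels-Alder loss of carbon dioxide from the bicyclic adduct of a 2-pyrone and an alkene.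

Reading the two sides, two bonds break: C4-C9 and C2-O5. Across the drawing, C4-C7 rises to a double bond, C6-C2 rises to a double bond, C7-C6 drops to a single bond, and O5-C9 rises to a double bond. What remains is a six-membered carbon ring that keeps the chlorine and the ester group.

So what is open? How high is the saddle point between these two ends? Is that height a single number, or does it move when the energy method changes on fixed geometries? And where does the step end, measured from its start?

A convention comes first: what follows is electronic energy at ωB97M-V/def2-TZVP on geometries from B3LYP-D3(BJ)/def2-SVP in the gas phase, with each barrier counted from the reactant at its lowest located minimum, wherever nothing else is named. The calculation has the climb to the saddle point as a barrier that comes to 39.5 kcal/mol in electronic energy above the reactant at its lowest located minimum at ωB97M-V/def2-TZVP//B3LYP-D3(BJ)/def2-SVP in the gas phase.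

Now hold the structures fixed and swap the method for the energy. Side by side, the barrier in electronic energy above the reactant at its lowest located minimum in the gas phase, always with the saddle point and the minima on both sides as optimised at B3LYP-D3(BJ)/def2-SVP, comes to 32.4 kcal/mol at B3LYP-D3(BJ)/def2-SVP, 31.8 kcal/mol at B3LYP-D3(BJ)/6-31G(d), 40.0 kcal/mol at M06-2X/def2-TZVP and 39.5 kcal/mol at ωB97M-V/def2-TZVP.

How far does each of these sit from the level that produced the geometries? Take the one that changes the basis set alone.

With B3LYP-D3(BJ)/def2-SVP as the reference, B3LYP-D3(BJ)/6-31G(d)//B3LYP-D3(BJ)/def2-SVP moves the barrier, counted from the reactant at its lowest located minimum, by no more than 0.6 kcal/mol, in electronic energy in the gas phase: the two values count as about the same.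

And the one that changes the functional as well?

With B3LYP-D3(BJ)/def2-SVP as the reference, M06-2X/def2-TZVP//B3LYP-D3(BJ)/def2-SVP gives a barrier, counted from the reactant at its lowest located minimum, that is 7.6 kcal/mol higher, in electronic energy in the gas phase.

Last, where the step leads.

The step has a -6.0 kcal/mol reaction energy in electronic energy between the minima at the two ends of the path at ωB97M-V/def2-TZVP//B3LYP-D3(BJ)/def2-SVP in the gas phase.

The same path carries a -9.5 kcal/mol reaction energy in electronic energy between the minima at the two ends of the path at B3LYP-D3(BJ)/def2-SVP in the gas phase.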